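Here is the step on the board, and we take our time with it: `O=C1CC[N+:7](=[CH2:6])[N-:5]1.C[C:2](CC(F)F)=[O:4]>>C[C@:2]1(CC(F)F)[CH2:6][N:7]2CCC(=O)[N:5]2[O:4]1`. Start with the left-hand molecule. It is a five-membered ring holding a carbonyl group, two methylene groups and two neighbouring nitrogens. N7 carries the positive formal charge and a methylene end, C6, joined to it by a double bond. N5 carries the negative formal charge and stands next to the ring's carbonyl carbon. Now the right-hand molecule. C2 is a carbonyl carbon, doubly bound to O4, and it bears a methyl group and a difluoroethyl group, which is a methylene joined to a carbon with two fluorines.

Next we read across the arrow. C6-C2 forms, and N5-O4 forms. C6-N7 drops to a single bond, and C2-O4 drops to a single bond. Both rings of the product are five-membered, and they share a nitrogen-nitrogen bond.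

The step drawn here, read from left to right, is a 1,3-dipolar cycloaddition of an azomethine imine to a carbonyl group. This way round is one of two ways in which these two partners could add; calculation alone does not settle which way such partners take in an experiment.

Two questions go up beside the drawing. How high is the saddle point between these two ends? And when a colleague quotes another figure for the same saddle point, what has that colleague changed?

We need one agreed way of counting before any figure goes up: unless something else is named, barriers are counted from the separated molecules and given in electronic energy, in the gas phase, at ωB97M-V/def2-TZVP//B3LYP-D3(BJ)/def2-SVP. The saddle point here has the exo shape. On that count it carries a barrier of 24.2 kcal/mol above the separated molecules, in electronic energy at ωB97M-V/def2-TZVP//B3LYP-D3(BJ)/def2-SVP in the gas phase.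

Now we leave every structure where it is and change only the method. Keeping the structures of the saddle point and of the minima on both sides as B3LYP-D3(BJ)/def2-SVP gave them, the barrier in electronic energy above the separated molecules in the gas phase is 18.9 kcal/mol at B3LYP-D3(BJ)/def2-SVP, 25.9 kcal/mol at B3LYP/6-31G(d), 20.2 kcal/mol at M06-2X/6-31G(d), 22.9 kcal/mol at ωB97X-D/6-311+G(d,p) and 24.2 kcal/mol at ωB97M-V/def2-TZVP. We can also set these figures, one at a time, against the method that produced the geometries. To begin with, going from B3LYP-D3(BJ)/def2-SVP to B3LYP/6-31G(d)//B3LYP-D3(BJ)/def2-SVP, in electronic energy in the gas phase, raises the barrier, counted from the separated molecules, by 7.0 kcal/mol. Next on the board, going from B3LYP-D3(BJ)/def2-SVP to M06-2X/6-31G(d)//B3LYP-D3(BJ)/def2-SVP, in electronic energy in the gas phase, raises the barrier, counted from the separated molecules, by 1.3 kcal/mol. The third comparison is this one: going from B3LYP-D3(BJ)/def2-SVP to ωB97X-D/6-311+G(d,p)//B3LYP-D3(BJ)/def2-SVP, in electronic energy in the gas phase, raises the barrier, counted from the separated molecules, by 4.0 kcal/mol.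

Last comes the surrounding medium, and two solvents go up, each in two continuum treatments. What does each do to the barrier? Taking the first solvent, at B3LYP-D3(BJ)/def2-SVP, in electronic energy, a conductor-like polarizable continuum model of acetonitrile in place of the gas phase raises the barrier, counted from the separated molecules, by 6.7 kcal/mol. With its second treatment, at B3LYP-D3(BJ)/def2-SVP, in electronic energy, the SMD (solvation model based on density) continuum model of acetonitrile in place of the gas phase raises the barrier, counted from the separated molecules, by 6.2 kcal/mol. Turning to the other solvent, at B3LYP-D3(BJ)/def2-SVP, in electronic energy, a conductor-like polarizable continuum model of toluene in place of the gas phase raises the barrier, counted from the separated molecules, by 3.6 kcal/mol. In its second treatment, at B3LYP-D3(BJ)/def2-SVP, in electronic energy, the SMD (solvation model based on density) continuum model of toluene in place of the gas phase raises the barrier, counted from the separated molecules, by 3.5 kcal/mol.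

Where does the step lead? The step has a reaction energy that comes to 29.0 kcal/mol between the minima at the two ends of the path, in electronic energy at B3LYP-D3(BJ)/def2-SVP in the gas phase. The path shows a reaction energy that comes to 21.8 kcal/mol between the minima at the two ends of the path, in electronic energy at ωB97M-V/def2-TZVP//B3LYP-D3(BJ)/def2-SVP in the gas phase.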